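I start with what is drawn. The carbene `[Cl:5][C:9][Cl:1]` has one carbon, C9, and it carries two chlorine atoms, Cl5 and Cl1, and nothing else. The alkyne `[CH:8]#[C:4]C` has a triple bond between C4 and C8. C4 bears a methyl group. C8 bears a hydrogen. The product `CC1=CC1(Cl)Cl` is a three-membered ring.

Now the bonds. C9-C8 forms. C9-C4 forms. The ring closes on C9, which keeps both chlorines. C8-C4 is drawn triple at the start and double in the ring.

What would one expect from the structures alone? The forecaster reasoned that the lone pairs of the chlorines feed the empty orbital of the carbene carbon, and that this should tame the carbene enough to leave a real barrier. It thought an alkyne a poorer partner than an alkene, so the barrier should not vanish. The forecaster argued that counting from the complex would push the value up. On the sequence, the forecaster pictured the pi density leaning toward the terminal carbon, and it reasoned that the methyl group would keep the carbene off the substituted end. The bond to C8 was therefore expected to change before the bond to C4. The forecaster judged that this unevenness would stay within one stage, through one transition state. With a low barrier and a large release of energy, the transition state was expected to be early.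

Now I walk the path. I fix my terms before any number: by bond order is meant the Wiberg bond order in the IAO basis, by charge the IAO charge. And for the energies, what follows is electronic energy at B3LYP-D3(BJ)/def2-SVP in the gas phase wherever nothing else is named, with each barrier counted from the complex of the two partners.

I look at the two contacts of C9 on the way up the hill. In the calculation, 25% into the stretch of the path in which the bonds change, the electronic energy at B3LYP-D3(BJ)/def2-SVP in the gas phase stands at 3.4 kcal/mol above the complex of the two partners; C9-C8 is 2.60 Å long (bond order 0.22), C9-C4 is 2.23 Å long (0.21).

Where is the top? The computed path says that the transition state lies at 32% of the stretch of the path in which the bonds change. The height there comes out as a 3.7 kcal/mol barrier in electronic energy above the complex of the two partners at B3LYP-D3(BJ)/def2-SVP in the gas phase. Beside it I set the second level, which gives a 6.8 kcal/mol barrier in electronic energy above the complex of the two partners at ωB97M-V/def2-TZVP//B3LYP-D3(BJ)/def2-SVP in the gas phase. On the height, the blind forecast of 7.0 kcal/mol for the barrier in electronic energy above the complex of the two partners at B3LYP-D3(BJ)/def2-SVP in the gas phase lies 3.3 kcal/mol over the calculated value. As to where the top sits, the blind forecast that the transition state would be early holds: judged by how far the bond changes have come, the transition state is early.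

How do the two new bonds compare at the top? Here C9-C4 and C9-C8 are about equally far along at the transition state. I follow each one to its midpoint. C9-C8 reaches half of its change at 48% of the stretch of the path in which the bonds change. C9-C4 reaches half of its change at 44% of that stretch. The sequence: the blind forecast that C9-C8 would change before C9-C4 along the path stays open: the calculation does not settle it.

Then the form of the path as a whole. The forecast that the path would run in one stage holds: the path has a single stage.

I finish at the product end and look at the ring there: 99% into the stretch of the path in which the bonds change, the electronic energy at B3LYP-D3(BJ)/def2-SVP in the gas phase stands at 49.6 kcal/mol below the complex of the two partners; C9-C8 is 1.67 Å long (bond order 0.91), C9-C4 is 1.45 Å long (1.01).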